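`[H]/N=[C:7](/C)[C@H:9](O)[C@@H:2](N)[OH:3]`

Let us start with the ring of four atoms that the reacting atoms form at the saddle point: C7, C9, C2 and O3. We draw the reactant `[H]/N=[C:7](/C)[C@H:9](O)[C@@H:2](N)[OH:3]` on the board and read it off. C7 is the imine carbon and carries the methyl group. C9 is bonded to C7, bears a hydroxyl group and is bonded to C2. C2 carries the amino group and the hydroxyl oxygen O3. So O3 stands two carbons away from C7, and the four atoms can close on one another.

What has to happen within that ring? C7-O3 forms. C9-C7 breaks. C2-O3 breaks. C9-C2 rises to a double bond. The hydroxyl group moves as a whole from C2 to C7, and the chain comes apart into two molecules: `N/[CH:2]=[CH:9]/O`, which keeps the amino group on C2 and the hydroxyl group on C9, and `[H]/N=[C:7](/C)[OH:3]`, in which C7 still holds its methyl group and its imine nitrogen and now carries O3.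

Two single bonds are given up and one is made, all across four atoms. How high is the saddle point above the reactant? And how does that height depend on the level at which we evaluate it? We leave both open until the energies are on the board.

A word on conventions before any energy: unless something else is named, an energy here is an electronic energy at B3LYP-D3(BJ)/def2-SVP in the gas phase, and a barrier is counted from the minimum at the reactant end of the path. The saddle point and the minima on both sides were optimised there, and every other level is a single point on those structures.

For the climb itself, the barrier in electronic energy above the minimum at the reactant end of the path in the gas phase, always with the saddle point and the minima on both sides as optimised at B3LYP-D3(BJ)/def2-SVP, comes to 62.9 kcal/mol at B3LYP-D3(BJ)/def2-SVP, 63.0 kcal/mol at B3LYP/def2-SVP, 67.0 kcal/mol at M06-2X/def2-TZVP and 64.5 kcal/mol at ωB97M-V/def2-TZVP.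

Now the reaction energies, in the same order of levels. At the geometry's own level we have a reaction energy in electronic energy between the minima at the two ends of the path at B3LYP-D3(BJ)/def2-SVP in the gas phase that comes to 8.9 kcal/mol. Leaving out the dispersion term, we get a reaction energy in electronic energy between the minima at the two ends of the path at B3LYP/def2-SVP//B3LYP-D3(BJ)/def2-SVP in the gas phase that comes to 6.7 kcal/mol. Next comes a reaction energy in electronic energy between the minima at the two ends of the path at M06-2X/def2-TZVP//B3LYP-D3(BJ)/def2-SVP in the gas phase that comes to 11.5 kcal/mol. The fourth entry is a reaction energy in electronic energy between the minima at the two ends of the path at ωB97M-V/def2-TZVP//B3LYP-D3(BJ)/def2-SVP in the gas phase that comes to 11.8 kcal/mol.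

Then the shifts in the barrier against the geometry's own level, one line each on the board. As for dispersion, at B3LYP-D3(BJ)/def2-SVP, in electronic energy, the D3(BJ) dispersion term moves the barrier, counted from the minimum at the reactant end of the path, by 0.1 kcal/mol, which counts as about the same. For the next level, going from B3LYP-D3(BJ)/def2-SVP to M06-2X/def2-TZVP//B3LYP-D3(BJ)/def2-SVP, in electronic energy in the gas phase, raises the barrier, counted from the minimum at the reactant end of the path, by 4.1 kcal/mol. And for the remaining one, going from B3LYP-D3(BJ)/def2-SVP to ωB97M-V/def2-TZVP//B3LYP-D3(BJ)/def2-SVP, in electronic energy in the gas phase, raises the barrier, counted from the minimum at the reactant end of the path, by 1.6 kcal/mol.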